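`Br[c:3]1o[cH:2][cH:6][cH:7]1.O=C/[CH:9]=[CH:4]/C(F)(F)F`

Both reactions start from the same furan, `Br[c:3]1[cH:7][cH:6][cH:2]o1`, whose five-membered ring carries bromine on C3 and hydrogen on C2, C6 and C7. Each partner has an aldehyde group on C9, and C9 is doubly bonded to C4. In each reaction two bonds form, C3-C9 and C2-C4. In the same step C9-C4 drops to a single bond, C3-C7 and C6-C2 drop to single bonds, and C7-C6 rises to a double bond.

The one difference is the group on C4: trifluoromethyl in `O=C/[CH:9]=[CH:4]/C(F)(F)F`, chloro in `O=C/[CH:9]=[CH:4]/Cl`. The varied group therefore stands directly on a reacting atom, the carbon that gains the new bond C2-C4. How high is the barrier in each member? Which new bond has come further at each transition state? What charge sits on C4, and where does each reaction end?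

The level is ωB97M-V/def2-TZVP//B3LYP-D3(BJ)/def2-SVP in the gas phase and the energies are given in electronic energy, unless something else is named; a barrier is counted from the separated molecules. In the calculation, going from the trifluoromethyl member to the chloro member raises the barrier in electronic energy above the separated molecules at ωB97M-V/def2-TZVP//B3LYP-D3(BJ)/def2-SVP in the gas phase by 5.6 kcal/mol, from 15.6 kcal/mol to 21.2 kcal/mol.

Now the two transition states. At each of them the reacting atoms form a ring of six atoms, with an exo shape and with the aldehyde carbonyl group s-cis to the reacting C9-C4 double bond. The bond orders are of Wiberg's kind, in the IAO basis and the charges are IAO charges, at B3LYP-D3(BJ)/def2-SVP. The bond to ask about next is C2-C4, the one made at the carbon carrying the group. How does it stand against C3-C9? C2-C4 is further along than C3-C9 at the transition state of the trifluoromethyl member, and at the transition state of the chloro member, C3-C9 is less advanced than C2-C4. The wider picture of the reacting atoms comes next. The two members are about the same in the mean share of their change in bond order that the two forming bonds have made, the charge on C3, the charge on C2, the charge on C9 and the synchronicity, all at the transition state. On C4 itself, the charge on C4 at the transition state of the trifluoromethyl member, -0.17 e, is more negative than that at the transition state of the chloro member, -0.11 e. Where on the path does each transition state stand? In the calculation, the transition state is central in both members.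

The step ends in a bicycle in which the ring oxygen bridges C3 and C2, with bromine still on C3 and the varied group still on C4: `O=C[C@@H]1[C@@H](C(F)(F)F)[C@H]2C=C[C@]1(Br)O2` and `O=C[C@H]1[C@H](Cl)[C@@H]2C=C[C@@]1(Br)O2`. For this end point, the reaction energy in electronic energy between the separate, relaxed molecules of the two sides at ωB97M-V/def2-TZVP//B3LYP-D3(BJ)/def2-SVP in the gas phase for the chloro member, -14.7 kcal/mol, is higher than that for the trifluoromethyl member, -17.5 kcal/mol. The optimised geometries come with barriers of their own: the barrier in electronic energy above the separated molecules at B3LYP-D3(BJ)/def2-SVP in the gas phase for the trifluoromethyl member, 10.2 kcal/mol, is lower than that for the chloro member, 16.3 kcal/mol.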